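Let's begin at the reactant end of the path and read the two molecules as they are drawn: `C1CC[CH:2]=[N+:1]([O-:9])C1.c1coc([C:6]#[N:3])n1>>c1coc([C:6]2=[N:3][C@@H:2]3CCCC[N:1]3[O:9]2)n1`. Look at the left-hand partner. You have a six-membered ring with one nitrogen, N1, and five carbons. C2 is the ring carbon joined to N1 by a double bond, and it carries one hydrogen; the other four ring carbons are methylene groups. N1 bears a formal positive charge, and O9 is bonded to it with a formal negative charge. Now the right-hand partner. You see a five-membered ring holding one oxygen and one nitrogen, and the ring carbon between those two carries the cyano group, with a triple bond from C6 to N3.

Compare the two sides of the arrow. Two bonds form: C2-N3 and O9-C6. C2-N1 drops to a single bond, and N3-C6, triple on the left, is drawn double on the right. So N1, C2, N3, C6 and O9 close a new five-membered ring, which shares C2 and N1 with the six-membered ring, and C2 becomes a stereocentre. The ring with the oxygen and the nitrogen comes through as drawn, attached to C6.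

The step drawn here, read from left to right, is a 1,3-dipolar cycloaddition of a nitrone to a cyano group.

Now you need two conventions. For the energies, unless the sentence names something else, read every energy as electronic energy at B3LYP-D3(BJ)/def2-SVP in the gas phase and every barrier as measured from the complex of the two partners. For the bonds, by bond order is meant the Wiberg bond order in the IAO basis. The path has a single stage.

Watch two pairs of atoms, C2 with N3 and O9 with C6. In the calculation, at 51% of the stretch of the path in which the bonds change, the electronic energy at B3LYP-D3(BJ)/def2-SVP in the gas phase is 16.6 kcal/mol above the complex of the two partners, with C2-N3 at 2.19 Å (bond order 0.26), O9-C6 at 1.89 Å (0.38).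

Where does the transition state lie? The transition state is reached at 58% of the stretch of the path in which the bonds change.

And how high is it? The calculation gives a barrier of 17.6 kcal/mol above the complex of the two partners, in electronic energy at B3LYP-D3(BJ)/def2-SVP in the gas phase. Recomputed, the climb comes out as a barrier of 17.6 kcal/mol above the complex of the two partners, in electronic energy at ωB97M-V/def2-TZVP//B3LYP-D3(BJ)/def2-SVP in the gas phase.

How far have the two forming bonds come at that point? At the transition state the two forming bonds stand, on average, at 42% of their change in bond order; under 40% counts as early and over 60% as late, so it is central; the per cent of the stretch measures something else, the place on the way.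

Now turn to C2-N3 and O9-C6 once more, on the product side of the transition state. The calculation finds that at 97% of the stretch of the path in which the bonds change, the electronic energy at B3LYP-D3(BJ)/def2-SVP in the gas phase is 3.7 kcal/mol below the complex of the two partners, with C2-N3 at 1.53 Å (bond order 0.93), O9-C6 at 1.39 Å (1.01). The point at 97% of that stretch is not the path's end: its energy stands 11.7 kcal/mol above the minimum at the product end of the path. The step carries a reaction energy of -15.4 kcal/mol between the minima at the two ends of the path, in electronic energy at B3LYP-D3(BJ)/def2-SVP in the gas phase.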